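Draw the two partners and look at their ends. In `C/[N:3]=[N+:5](\C)[N-:6]c1ccccc1` three nitrogens form a chain: N3 carries a methyl group, the middle nitrogen N5 carries a second methyl group and a formal plus charge, and N6 carries a phenyl group and a formal minus charge. In `C[C:8]#[CH:1]` the triple bond runs between C1, which carries a hydrogen, and C8, which carries a methyl group. The two ends of the nitrogen chain differ and the two ends of the alkyne differ, so the chain can add across the triple bond in two ways.

On path 1, written out as `C/[N:3]=[N+:5](\C)[N-:6]c1ccccc1.C[C:8]#[CH:1]>>C[N:3]1[N:5](C)[N:6](c2ccccc2)[C:8](C)=[CH:1]1`, N3-C1 and N6-C8 form, and the product is `CC1=CN(C)N(C)N1c1ccccc1`. Path 2 swaps the partners: in `C/[N:3]=[N+:5](\C)[N-:6]c1ccccc1.C[C:8]#[CH:1]>>C[N:3]1[N:5](C)[N:6](c2ccccc2)[CH:1]=[C:8]1C`, N3-C8 and N6-C1 form, and the product is `C[C:8]1=[CH:1][N:6](c2ccccc2)[N:5](C)[N:3]1C`. On each path N3-N5 drops to a single bond and C1-C8 drops to a double bond. Each product is a five-membered ring of three nitrogens and two carbons. In the product of path 1 the ring carbon bonded to the phenyl-bearing nitrogen carries the methyl group; in the product of path 2 that carbon carries a hydrogen.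

From these structures the forecaster reasoned that the phenyl group would be the largest group at the reacting ends. It expected that path 1 would bring the phenyl ring into contact with the methyl group on C8, while path 2 should put the phenyl over the unsubstituted C1. The forecaster also thought that N6 would be the nucleophilic end of the chain. It reasoned that the methyl group would push electron density onto the alkyne and leave C1 as the better acceptor, but that polarity is probably mistaken, since such a push makes C1 the more electron-rich end. The forecaster expected that path 2 would have the lower barrier.

Energies are given in electronic energy at ωB97M-V/def2-TZVP//B3LYP-D3(BJ)/def2-SVP in the gas phase, unless something else is named, and a barrier is counted from the separated molecules. On the two barriers, the blind forecast that path 2 would have the lower barrier does not hold: the barrier in electronic energy above the separated molecules at ωB97M-V/def2-TZVP//B3LYP-D3(BJ)/def2-SVP in the gas phase on path 1, 16.0 kcal/mol, and that on path 2, 15.6 kcal/mol, are about the same. Set side by side, the barrier in electronic energy above the separated molecules at ωB97M-V/def2-TZVP//B3LYP-D3(BJ)/def2-SVP in the gas phase of path 2 and that of path 1 lie 0.4 kcal/mol apart, which counts as about the same. Path 2 and path 1 lie too close to name a winner.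

What do the two transition states look like? By bond order is meant the Wiberg bond order in the IAO basis, by charge the IAO charge, at B3LYP-D3(BJ)/def2-SVP. In the optimised structures the transition state is early in both paths, and the two paths are about the same in the mean share of their change in bond order that the two forming bonds have made, the charge on N3 and the synchronicity, all at the transition state.

Charges on the atoms that form the new bonds come next. The calculation places -0.24 e on N6 at the transition state of path 1, with -0.21 e on C1 and -0.03 e on C8. Path 2 has -0.19 e on N6 at the transition state of path 2, with -0.20 e on C1 and -0.03 e on C8. Taking the phenyl-bearing nitrogen alone, the charge on N6 at the transition state of path 1, -0.24 e, is more negative than that at the transition state of path 2, -0.19 e.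

Now the two rings as finished molecules. On the energy of the whole reaction, the reaction energy in electronic energy between the separate, relaxed molecules of the two sides at ωB97M-V/def2-TZVP//B3LYP-D3(BJ)/def2-SVP in the gas phase on path 1, -63.8 kcal/mol, is higher than that on path 2, -65.3 kcal/mol. For a second look at the barriers, the barrier in electronic energy above the separated molecules at B3LYP-D3(BJ)/def2-SVP in the gas phase on path 1, 11.3 kcal/mol, is higher than that on path 2, 10.2 kcal/mol.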